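`FC(F)(F)c1ccc([N:2]=[N+:1]=[N-:4])cc1.CC[C:8]#[C:3]C`

The bonds of this step change within a ring of five atoms at the saddle point: N2, N1 and N4 of the azide `[N-:4]=[N+:1]=[N:2]c1ccc(C(F)(F)F)cc1`, and C3 and C8 of the alkyne `C[C:3]#[C:8]CC`. In the azide, N2 bears the aryl group with its trifluoromethyl substituent, N1 is the central nitrogen with the formal positive charge, and N4 is the terminal nitrogen with the formal negative charge. In the alkyne, C3 bears a methyl group and C8 an ethyl group. Two bonds form: N2-C3 is a new bond, and N4-C8 is a new bond as well. The product `CCc1nnn(-c2ccc(C(F)(F)F)cc2)c1C` is a triazole in which the methyl-bearing carbon stands next to the nitrogen that carries the aryl group. The full labelled equation is `FC(F)(F)c1ccc([N:2]=[N+:1]=[N-:4])cc1.CC[C:8]#[C:3]C>>CC[c:8]1[n:4][n:1][n:2](-c2ccc(C(F)(F)F)cc2)[c:3]1C`.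

The saddle point and the minima on both sides were optimised at one level only, and every other level treated below is a single point on those structures. What this case can show is therefore narrow: how the number attached to this one step differs among these levels. How high is the barrier at the level of the geometries? What does each of the other levels give for it, and for the reaction energy?

As to convention, barriers are counted from the separated molecules; unless something else is named they are given in electronic energy, in the gas phase, at B3LYP-D3(BJ)/def2-SVP. The optimisation level itself yields a barrier of 14.3 kcal/mol in electronic energy above the separated molecules at B3LYP-D3(BJ)/def2-SVP in the gas phase. For the change from reactants to triazole, the same treatment yields a reaction energy in electronic energy between the separate, relaxed molecules of the two sides at B3LYP-D3(BJ)/def2-SVP in the gas phase that comes to -68.2 kcal/mol.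

The nearest relative by name omits the dispersion correction and keeps the basis set. Here the calculation finds a barrier of 21.1 kcal/mol in electronic energy above the separated molecules at B3LYP/def2-SVP//B3LYP-D3(BJ)/def2-SVP in the gas phase; going from B3LYP-D3(BJ)/def2-SVP to B3LYP/def2-SVP//B3LYP-D3(BJ)/def2-SVP, in electronic energy in the gas phase, raises the barrier, counted from the separated molecules, by 6.8 kcal/mol. Its companion value is a reaction energy in electronic energy between the separate, relaxed molecules of the two sides at B3LYP/def2-SVP//B3LYP-D3(BJ)/def2-SVP in the gas phase that comes to -60.2 kcal/mol.

Next, the corrected functional is kept and the basis set is exchanged. The single points return a barrier of 12.6 kcal/mol in electronic energy above the separated molecules at B3LYP-D3(BJ)/6-31G(d)//B3LYP-D3(BJ)/def2-SVP in the gas phase, and going from B3LYP-D3(BJ)/def2-SVP to B3LYP-D3(BJ)/6-31G(d)//B3LYP-D3(BJ)/def2-SVP, in electronic energy in the gas phase, lowers the barrier, counted from the separated molecules, by 1.7 kcal/mol.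

Two levels then share another functional. With the basis set of the geometries, one obtains a barrier of 18.9 kcal/mol in electronic energy above the separated molecules at ωB97X-D/def2-SVP//B3LYP-D3(BJ)/def2-SVP in the gas phase, and going from B3LYP-D3(BJ)/def2-SVP to ωB97X-D/def2-SVP//B3LYP-D3(BJ)/def2-SVP, in electronic energy in the gas phase, raises the barrier, counted from the separated molecules, by 4.6 kcal/mol. With the second basis set, the computed value is a barrier of 22.2 kcal/mol in electronic energy above the separated molecules at ωB97X-D/def2-TZVP//B3LYP-D3(BJ)/def2-SVP in the gas phase, and going from B3LYP-D3(BJ)/def2-SVP to ωB97X-D/def2-TZVP//B3LYP-D3(BJ)/def2-SVP, in electronic energy in the gas phase, raises the barrier, counted from the separated molecules, by 7.9 kcal/mol.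

The remaining level differs from the optimisation level in both functional and basis set. It assigns to the step a barrier of 20.3 kcal/mol in electronic energy above the separated molecules at M06-2X/6-311+G(d,p)//B3LYP-D3(BJ)/def2-SVP in the gas phase, and going from B3LYP-D3(BJ)/def2-SVP to M06-2X/6-311+G(d,p)//B3LYP-D3(BJ)/def2-SVP, in electronic energy in the gas phase, raises the barrier, counted from the separated molecules, by 6.0 kcal/mol.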